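Student: When somebody quotes the barrier for methoxide taking a proton from isopropyl fluoride, which number do they mean?

Tutor: Let us start with the structures. The base is `C[O-:7]`, an oxygen anion O7 that carries one methyl group. The substrate is `C[CH:3]([CH3:5])[F:8]`. Its carbon C3 bears the fluorine F8, one hydrogen and two methyl groups, and one of those methyl groups is C5 with the hydrogen H5. In this step O7-H5 forms, H5-C5 breaks and C3-F8 breaks, while C5-C3 rises to a double bond. The products are `CO`, `C=CC` and `[F-]`, and the transition state has the anti shape.

A forecaster who saw only these structures tried the energies blind. The forecaster reasoned that fluoride is a poor leaving group on a strong bond to carbon, so that breaking this bond should dominate the cost. It thought that the strong base would pull the barrier down somewhat. The forecaster assumed that the polar medium would stabilise the transition state roughly as well as the alkoxide. For the overall energy it reasoned that two strong bonds are traded for an oxygen-hydrogen bond and a pi bond, and that the charge should end on a well solvated small ion. The forecaster concluded that the reaction should be moderately exothermic.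

Now we need a convention: barriers are counted from the separated molecules; the geometries were optimised in that medium too; unless something else is named they are given in electronic energy, in a conductor-like polarizable continuum model of acetonitrile, at ωB97M-V/def2-TZVP//B3LYP-D3(BJ)/ma-def2-SVP (with p functions on hydrogen). On that footing the calculation gives a 12.6 kcal/mol barrier in electronic energy above the separated molecules at ωB97M-V/def2-TZVP//B3LYP-D3(BJ)/ma-def2-SVP (with p functions on hydrogen) in a conductor-like polarizable continuum model of acetonitrile. The blind forecast of 22.0 kcal/mol for the barrier in electronic energy above the separated molecules at ωB97M-V/def2-TZVP//B3LYP-D3(BJ)/ma-def2-SVP (with p functions on hydrogen) in a conductor-like polarizable continuum model of acetonitrile lies 9.4 kcal/mol over the calculated value. Across the whole step there is a reaction energy of -5.0 kcal/mol in electronic energy between the separate, relaxed molecules of the two sides at ωB97M-V/def2-TZVP//B3LYP-D3(BJ)/ma-def2-SVP (with p functions on hydrogen) in a conductor-like polarizable continuum model of acetonitrile. As for this energy, the blind forecast of -14.0 kcal/mol for the reaction energy in electronic energy between the separate, relaxed molecules of the two sides at ωB97M-V/def2-TZVP//B3LYP-D3(BJ)/ma-def2-SVP (with p functions on hydrogen) in a conductor-like polarizable continuum model of acetonitrile lies 9.0 kcal/mol under the calculated value.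

The starting point of the count is our next topic. The two partners form a complex on the way to the saddle point, and the same saddle point then stands as a 16.3 kcal/mol barrier in electronic energy above the complex of the two partners at ωB97M-V/def2-TZVP//B3LYP-D3(BJ)/ma-def2-SVP (with p functions on hydrogen) in a conductor-like polarizable continuum model of acetonitrile. At the level of the geometries, counted from the complex of the two partners the barrier in electronic energy at B3LYP-D3(BJ)/ma-def2-SVP (with p functions on hydrogen) in a conductor-like polarizable continuum model of acetonitrile is 2.0 kcal/mol higher than counted from the separated molecules. The depth of the complex is no sharp number here: in a double-zeta basis close partners borrow each other's basis functions, and that lowers both the complex and the transition state by a few kcal/mol against the separated molecules.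

Then comes the level of theory: with the saddle point and the minima on both sides kept as optimised at B3LYP-D3(BJ)/ma-def2-SVP (with p functions on hydrogen), the barrier in electronic energy above the separated molecules in a conductor-like polarizable continuum model of acetonitrile comes to 13.6 kcal/mol at B3LYP-D3(BJ)/ma-def2-SVP (with p functions on hydrogen), 13.1 kcal/mol at M06-2X/def2-TZVP, 11.0 kcal/mol at PBE0-D3(BJ)/def2-TZVP, 13.6 kcal/mol at ωB97X-D/def2-TZVP and 12.6 kcal/mol at ωB97M-V/def2-TZVP.

The medium is the remaining setting. For acetonitrile, going from the gas phase to a conductor-like polarizable continuum model of acetonitrile at B3LYP-D3(BJ)/ma-def2-SVP (with p functions on hydrogen), both on the geometries optimised in a conductor-like polarizable continuum model of acetonitrile, in electronic energy, raises the barrier, counted from the separated molecules, by 22.2 kcal/mol. At this level, then, the medium stabilises the transition state less well, relative to the separated molecules, than the forecaster assumed. For dichloromethane, going from the gas phase to a conductor-like polarizable continuum model of dichloromethane at B3LYP-D3(BJ)/ma-def2-SVP (with p functions on hydrogen), both on the geometries optimised in a conductor-like polarizable continuum model of acetonitrile, in electronic energy, raises the barrier, counted from the separated molecules, by 20.2 kcal/mol. For the third medium, going from the gas phase to a conductor-like polarizable continuum model of water at B3LYP-D3(BJ)/ma-def2-SVP (with p functions on hydrogen), both on the geometries optimised in a conductor-like polarizable continuum model of acetonitrile, in electronic energy, raises the barrier, counted from the separated molecules, by 22.6 kcal/mol.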